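Question: how high is the barrier of the step below, and from which starting point is it counted? In `CC[C:2]#[N+:6][N-:7]C.c1cncc([C:1]#[CH:8])c1>>CC[c:2]1[n:6][n:7](C)[cH:8][c:1]1-c1cccnc1`, C2 carries an ethyl group and N7 carries a methyl group, with N6 between them. On the other partner, C1 carries the pyridyl ring and C8 carries hydrogen. The new bonds C2-C1 and N7-C8 close a ring of five atoms: C2, N6, N7, C8 and C1.

The step drawn here, read from left to right, is a 1,3-dipolar cycloaddition of a nitrile imine to an alkyne.

The forecaster reasoned that the dipole was reactive and that the pyridyl ring would lower the alkyne's empty orbital. Some cost should arise at C2-C1, where the ethyl group and the pyridyl ring meet. The forecaster concluded that the transition state should be early. The forecaster reasoned that swapping pi bonds for two sigma bonds and closing the new ring would release energy. It thought that loss of the dipole's own delocalization would offset part of that.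

Now for the numbers, where unless something else is named, an energy here is an electronic energy at ωB97M-V/def2-TZVP on geometries from B3LYP-D3(BJ)/def2-SVP in the gas phase and a barrier is counted from the separated molecules. The calculation arrives at a barrier of 6.0 kcal/mol in electronic energy above the separated molecules at ωB97M-V/def2-TZVP//B3LYP-D3(BJ)/def2-SVP in the gas phase. The blind forecast of 12.0 kcal/mol for the barrier in electronic energy above the separated molecules at ωB97M-V/def2-TZVP//B3LYP-D3(BJ)/def2-SVP in the gas phase turned out 6.0 kcal/mol too high.

The separated molecules are one possible zero, and the two partners can also meet in a complex. The same saddle point carries a barrier of 10.6 kcal/mol in electronic energy above the complex of the two partners at ωB97M-V/def2-TZVP//B3LYP-D3(BJ)/def2-SVP in the gas phase. The distance between the two zeros can also be read at the level of the geometries. Counted from the complex of the two partners the barrier in electronic energy at B3LYP-D3(BJ)/def2-SVP in the gas phase is 6.3 kcal/mol higher than counted from the separated molecules. The depth of the complex is no sharp number here: in a double-zeta basis close partners borrow each other's basis functions, and that lowers both the complex and the transition state by a few kcal/mol against the separated molecules.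

The next thing to vary is the level of theory, with the geometries left untouched. With the saddle point and the minima on both sides kept as optimised at B3LYP-D3(BJ)/def2-SVP, the barrier in electronic energy above the separated molecules in the gas phase comes to 2.4 kcal/mol at B3LYP-D3(BJ)/def2-SVP, 4.0 kcal/mol at PBE0-D3(BJ)/def2-TZVP, 5.9 kcal/mol at ωB97X-D/6-311+G(d,p) and 6.0 kcal/mol at ωB97M-V/def2-TZVP. Each of the two shifts can be stated on its own. Set against B3LYP-D3(BJ)/def2-SVP, PBE0-D3(BJ)/def2-TZVP//B3LYP-D3(BJ)/def2-SVP raises the barrier, counted from the separated molecules, by 1.6 kcal/mol; both barriers are in electronic energy in the gas phase. Likewise, set against B3LYP-D3(BJ)/def2-SVP, ωB97X-D/6-311+G(d,p)//B3LYP-D3(BJ)/def2-SVP raises the barrier, counted from the separated molecules, by 3.5 kcal/mol; both barriers are in electronic energy in the gas phase.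

The continuum media come last. Going from the gas phase to a conductor-like polarizable continuum model of acetonitrile at B3LYP-D3(BJ)/def2-SVP, in electronic energy, raises the barrier, counted from the separated molecules, by 1.9 kcal/mol, while going from the gas phase to the SMD (solvation model based on density) continuum model of acetonitrile at B3LYP-D3(BJ)/def2-SVP, in electronic energy, raises the barrier, counted from the separated molecules, by 2.1 kcal/mol. For the other solvent, going from the gas phase to a conductor-like polarizable continuum model of toluene at B3LYP-D3(BJ)/def2-SVP, in electronic energy, raises the barrier, counted from the separated molecules, by 1.1 kcal/mol, while going from the gas phase to the SMD (solvation model based on density) continuum model of toluene at B3LYP-D3(BJ)/def2-SVP, in electronic energy, raises the barrier, counted from the separated molecules, by 1.7 kcal/mol.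

What remains is where the step leads, namely to the ring `CCc1nn(C)cc1-c1cccnc1`. The step shows a reaction energy that comes to -108.4 kcal/mol in electronic energy between the minima at the two ends of the path at ωB97M-V/def2-TZVP//B3LYP-D3(BJ)/def2-SVP in the gas phase. The same path also shows a reaction energy that comes to -104.8 kcal/mol in electronic energy between the minima at the two ends of the path at B3LYP-D3(BJ)/def2-SVP in the gas phase. Finally comes a reaction energy that comes to -113.1 kcal/mol in electronic energy between the separate, relaxed molecules of the two sides at ωB97M-V/def2-TZVP//B3LYP-D3(BJ)/def2-SVP in the gas phase. The blind forecast of -70.0 kcal/mol for the reaction energy in electronic energy between the separate, relaxed molecules of the two sides at ωB97M-V/def2-TZVP//B3LYP-D3(BJ)/def2-SVP in the gas phase turned out 43.1 kcal/mol too high.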